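Let us take the board atom by atom.

`[H]/N=[C:1](/C)[C:3](=C)/[C:12](N)=[N:9]/C>>[H]/N=[C:1](/C)[N:9](C)[C:12](N)=[C:3]=C` goes up on the left of the board, and we call it the first reaction. Four atoms carry labels. C1 is an imine carbon: it is doubly bonded to a nitrogen that bears a hydrogen, it holds a methyl group, and its remaining bond goes to C3. C3 is the middle carbon of the chain. It carries a terminal methylene group through a double bond, and it links C1 on one side to C12 on the other. C12 is an amidine carbon, with an amino group on it and a double bond to N9. N9 is the doubly bonded nitrogen of that amidine, and it bears a methyl group of its own.

`C=C/[C:7](O)=[CH:5]\[OH:2]>>[H]/[O+:2]=[C-:5]\[CH:7](O)C=C` goes up on the right, and we call it the second reaction. Again we name four atoms. C5 is the end carbon of an enol: it holds H5 and the hydroxyl oxygen O2, and it is doubly bonded to C7. C7 is the inner carbon of that double bond, and it bears a hydroxyl group of its own and a vinyl group. H5 is the hydrogen on C5. O2 is the oxygen on C5, with its own hydrogen. The molecule is a diene with two hydroxyl groups on the neighbouring carbons of one double bond.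

Now the changes in the first reaction. C3-C1 breaks and C1-N9 forms: the imine carbon, with its methyl group and its nitrogen, leaves C3 and lands on N9. C12-N9 drops to a single bond. C12-C3 rises to a double bond. In the product N9 holds three single bonds, to C1, to C12 and to its methyl group. C3 now has a double bond to C12 and keeps its double bond to the methylene carbon: two cumulated double bonds that meet at one carbon, an allene unit that the reactant did not have. The amino group stays on C12, and the imine nitrogen stays on C1. At the saddle point the reacting atoms C1, C3, C12 and N9 form a ring of four atoms.

Now the second reaction. C5-H5 breaks and C7-H5 forms: the hydrogen moves from C5 to the carbon next to it. C7-C5 drops to a single bond. C5-O2 rises to a double bond. In the product C7 has four single bonds, to the former H5, to its hydroxyl group, to the vinyl group and to C5. C5 is left with two neighbours, C7 and O2, and is drawn with a formal negative charge, while O2, still bearing its hydrogen, is drawn with a formal positive charge. The vinyl group is untouched. At the saddle point three of the four named atoms form a ring, and a bond that changes lies outside it.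

We step back and read the two drawings against each other. In each, one molecule rearranges into one isomer. In each, something lets go of a carbon and is picked up by an atom nearby. In each, a double bond drawn in the reactant becomes single and a neighbouring single bond becomes double. They also part company in many places. The molecule on the left holds three nitrogens and no oxygen, the one on the right two oxygens and no nitrogen. What migrates on the left is a carbon with its substituents, and it passes over one atom of the chain to reach a nitrogen. What migrates on the right is a hydrogen, and it goes to the direct neighbour, a carbon. The product on the left is drawn without formal charges, the product on the right with two.

Let us also count the bonds to hydrogen off the two reactants. On the left we find one on the imine nitrogen, three on the methyl group at C1, two on the methylene group, two on the amino group and three on the methyl group at N9, eleven altogether. On the right we find three on the vinyl group, one on each of the two hydroxyl oxygens, and H5 on C5, six altogether. On the left all eleven are still there in the product, each between the same two atoms. On the right five are, and H5 has changed its carbon.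

Reading the two lists of bonds side by side, one or more of the bonds that form or break in the second reaction end at a hydrogen atom, in the first reaction none does; both start from one molecule and end as one.

All barriers here stand at ωB97M-V/def2-TZVP on geometries from B3LYP-D3(BJ)/def2-SVP in the gas phase; each barrier is counted from the minimum at the reactant end of the path. A frequency calculation at B3LYP-D3(BJ)/def2-SVP gives the zero-point and thermal terms; the temperature is 298.15 K. For the first reaction, in kcal/mol: 58.4 in electronic energy, 56.3 with zero-point energy, 56.3 as an enthalpy, 56.9 as a free energy (harmonic, 1 atm), 56.4 as a free energy (low modes after Grimme, 1 M). For the second reaction, in kcal/mol: 60.9 in electronic energy, 57.6 with zero-point energy, 57.4 as an enthalpy, 57.7 as a free energy (harmonic, 1 atm), 57.7 as a free energy (low modes after Grimme, 1 M).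

Each drawing has one molecule to the left of its arrow and one to the right. A move of the standard state from 1 atm to 1 M changes neither free-energy barrier: one species goes in and one saddle point comes out in each reaction. Apart from the standard state, the last step moves the first reaction's barrier by about -0.4 and the second's by about 0.0 kcal/mol: the low modes' treatment after Grimme.

Carbon shift beside hydrogen shift: in electronic energy the second reaction's barrier is the higher by 2.5 kcal/mol, in free energy (low modes after Grimme, 1 M) by 1.3 kcal/mol: the gap has shrunk by 1.2 kcal/mol. The ring of four in our carbon shift is made of three carbons and a nitrogen; among the 2,894 reactions from one molecule with no hydrogen among the atoms whose bonds form or break, whose changing bonds close a ring of four, the zero-point step has a median of -1.9 and its first and last tenth at -3.3 and -0.8 kcal/mol: the first reaction's, -2.1 kcal/mol, lies between these two tenths. H5 travels from one carbon, C5, to another, C7: -3.3 kcal/mol is the second reaction's zero-point step; the 830 reactions from one molecule, where a hydrogen goes from carbon to carbon, have a median of -3.7, with the first tenth at -5.2 and the last at -2.7 kcal/mol: it lies between the two tenths. Both shifts on one line now: with zero-point energy the second reaction's barrier changes by -3.3 and the first reaction's by -2.1 kcal/mol: the lower step, by 1.2 kcal/mol, is the second reaction's. We counted the bonds to hydrogen off the drawings, and above 2,500 cm-1 the first reaction has eleven modes in the reactant and eleven at the saddle point, the second six and five; in both the first count equals the number of bonds to hydrogen atoms; the second reaction has one such mode fewer at its saddle point and one bond to hydrogen that breaks, C5-H5; the first reaction has none fewer and none that breaks. Among the hydrogens on the board one changes its partner, and of the two zero-point steps the modes above 2,500 cm-1 give 0.0 in the first reaction and -5.0 kcal/mol in the second, 5.0 kcal/mol apart, the lower in the second reaction; all other modes together give -2.1 in the first and +1.7 kcal/mol in the second. One side of the board has a carbon group that moves, the other a hydrogen that moves, and in this pair, as in 79 of 100 of its kind, the lower zero-point step is that of the reaction with a hydrogen among the atoms whose bonds form or break. The modes above 2,500 cm-1 are the stretches of the bonds to hydrogen; in the second reaction the one such bond that breaks has no stretch of that kind at the saddle point: it has become the motion over the barrier, which carries no zero-point energy: so the second reaction's barrier with zero-point energy falls.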